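What do people mean by "the barrier" of this step, when one saddle point seems to come with many numbers?

Begin with the ring of six atoms in which the bonds change, read from the reaction as drawn: `Br/[CH:5]=[CH:2]/[CH:4]=[CH2:3].O=C(C(F)(F)F)[C:9]1=[CH:8]CCC1>>O=C(C(F)(F)F)[C@@:9]12CCC[C@@H:8]1[C@H:5](Br)[CH:2]=[CH:4][CH2:3]2`. C3, C4, C2 and C5 belong to the open chain, and C5 carries the bromine. C9 and C8 belong to the five-membered ring of the ketone, and C9 carries the carbonyl group with its trifluoromethyl group. Two bonds form, C3-C9 and C5-C8. C3-C4 drops to a single bond, C2-C5 drops to a single bond, C9-C8 drops to a single bond, and C4-C2 rises to a double bond.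

As drawn, from left to right, this step is a Diels-Alder reaction. The ring that holds the reacting double bond sits under the diene's two inner atoms, and the group on that ring's reacting carbon points away from them.

So there is one saddle point to talk about. How high does it lie? How far does that figure move with the kind of energy, and how far with the level of theory?

We need a convention before any energy: unless something else is named, barriers are counted from the separated molecules and given in electronic energy, in the gas phase, at ωB97M-V/def2-TZVP//B3LYP-D3(BJ)/def2-SVP. On that footing the calculation gives a barrier of 17.6 kcal/mol above the separated molecules, in electronic energy at ωB97M-V/def2-TZVP//B3LYP-D3(BJ)/def2-SVP in the gas phase.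

Now walk through the kinds of energy, one at a time. Zero-point energy is the energy of vibration that every molecule retains even at absolute zero. With that term included, the step stands at a barrier of 19.5 kcal/mol above the separated molecules, in electronic energy with zero-point energy at ωB97M-V/def2-TZVP//B3LYP-D3(BJ)/def2-SVP in the gas phase. Enthalpy comes next, and for this step we have a barrier of 18.6 kcal/mol above the separated molecules, in enthalpy at ωB97M-V/def2-TZVP//B3LYP-D3(BJ)/def2-SVP in the gas phase. Turning to free energy, the saddle point sits at a barrier of 34.1 kcal/mol above the separated molecules, in free energy (harmonic, 1 atm) at ωB97M-V/def2-TZVP//B3LYP-D3(BJ)/def2-SVP in the gas phase. Change the treatment of the low modes and the entry becomes a barrier of 34.5 kcal/mol above the separated molecules, in free energy (low modes after Grimme, 1 atm) at ωB97M-V/def2-TZVP//B3LYP-D3(BJ)/def2-SVP in the gas phase.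

The standard state is the remaining choice. The harmonic route then arrives at a barrier of 32.2 kcal/mol above the separated molecules, in free energy (harmonic, 1 M) at ωB97M-V/def2-TZVP//B3LYP-D3(BJ)/def2-SVP in the gas phase. The route through the low modes ends at a barrier of 32.6 kcal/mol above the separated molecules, in free energy (low modes after Grimme, 1 M) at ωB97M-V/def2-TZVP//B3LYP-D3(BJ)/def2-SVP in the gas phase.

Now keep the structures as they are and vary the method alone. One set of structures, the saddle point and the minima on both sides as optimised at B3LYP-D3(BJ)/def2-SVP, gives a barrier in electronic energy above the separated molecules in the gas phase of 10.0 kcal/mol at B3LYP-D3(BJ)/def2-SVP, 17.5 kcal/mol at M06-2X/def2-TZVP, 19.2 kcal/mol at ωB97X-D/def2-TZVP and 17.6 kcal/mol at ωB97M-V/def2-TZVP. Set against the geometry's own level, from B3LYP-D3(BJ)/def2-SVP to M06-2X/def2-TZVP//B3LYP-D3(BJ)/def2-SVP the barrier, counted from the separated molecules, rises by 7.5 kcal/mol; both barriers are in electronic energy in the gas phase. The second comparison runs the same way: from B3LYP-D3(BJ)/def2-SVP to ωB97X-D/def2-TZVP//B3LYP-D3(BJ)/def2-SVP the barrier, counted from the separated molecules, rises by 9.2 kcal/mol; both barriers are in electronic energy in the gas phase.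

And where does the step lead? The path ends with a -35.0 kcal/mol reaction energy between the minima at the two ends of the path, in electronic energy at B3LYP-D3(BJ)/def2-SVP in the gas phase. The same path shows a -39.4 kcal/mol reaction energy between the minima at the two ends of the path, in electronic energy at ωB97M-V/def2-TZVP//B3LYP-D3(BJ)/def2-SVP in the gas phase.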